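Take the step `C(=C)[C@H]1[C@H](O[C@H]2[C@@H]([C@H]([C@H]([C@H](O2)CO)F)[OH:3])O)OC=C2C(OCC=C12)=O.O=[C:1]([n+:4]1ccc(cc1)N1CCCC1)C(C)C.[O-:9]C(C(C)C)=O>>C([C@@H]1C2=CCOC(=O)C2=CO[C@H]1O[C@H]1[C@@H]([C@@H]([O:3][C:1](=O)C(C)C)[C@@H](F)[C@H](O1)CO)O)=C.CC(C(=O)[OH:9])C.c1c[n:4]ccc1N1CCCC1`. The forecaster reasoned that the free hydroxyl of the fluorinated sugar would attack the activated carbonyl carbon C1. It expected the isobutyrate to pull H3 away as a general base while the neutral pyrrolidinopyridine would leave. The forecaster saw the structures, the bonds that change, the method and the questions, but no number.

The forecaster pictured the reactants as a tight ion pair in the gas phase, with the carboxylate close to the cationic ring. It argued that this strong binding would be the main cost because the charge on O9 would have to be partly given up as the proton moved. The forecaster reasoned that donation from the pyrrolidine nitrogen would make C1 less electrophilic and the leaving group less eager to depart. The forecaster thought that the neighbouring fluorine would slightly reduce the nucleophilicity of O3 and make the hydroxyl a little more acidic. The forecaster argued that a strong driving force would come from charge annihilation between the cation and the anion. It reasoned that the developing alkoxide would collapse onto C1 with little resistance once the proton had largely moved to O9. From that balance the forecaster inferred a figure for the barrier.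

The forecaster pictured a transition state with tetrahedral character at C1. The new bond from O3 to C1 should be well developed. C1-N4 should be stretched because the neutral pyridine should be a good leaving group. Both distances should be longer than normal single bonds, with the departing nitrogen bond slightly the longer of the two.

The drawing shows an acyl transfer from an acyl pyridinium ion to an alcohol, with a carboxylate taking the proton.

The neural network potential OrbMol v2 gave structures and energies. The potential stands in for ωB97M-V with def2-TZVPD. A small network trained on similar steps at the potential's target DFT level corrected the electronic energies.

On the energy side, the measure is gas-phase electronic energy, from the reactant-side minimum; in that minimum the molecules form a single complex. The step comes out with a barrier of 7.9 kcal/mol. The blind forecast of 13.0 kcal/mol for the barrier proved 5.1 kcal/mol too high. The same step carries a reaction energy that comes to -17.5 kcal/mol between the two end minima, where the products stay together as one complex. The start is one located arrangement of the partners, in one conformer, which need not be the lowest.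

Now for the bonds themselves. Bond orders are Wiberg's, by GFN2-xTB.

In the reactant H3 is bonded to O3, and in the product it is bonded to O9 of the acid. The reactant has O3-H3 of length 1.00 Å at the start of the path, and the saddle point has O3-H3 of length 1.25 Å in the transition state. Its partner on the carboxylate side shows H3-O9 measuring 1.17 Å in the transition structure, and the acid in the product shows H3-O9 measuring 0.98 Å at the product end of the path. In bond orders, the saddle point has O3-H3 with a bond order of 0.35 in the transition state and H3-O9 with a bond order of 0.48.

Now the acyl carbon. In the reactant C1 is bonded to N4 of the ring, and in the product it is bonded to O3, so the pyridine leaves as a neutral molecule. The saddle point has C1-N4 with a bond order of 0.86. On the length of that bond, the reactant shows C1-N4 at 1.45 Å in the path's first minimum, and the saddle point shows C1-N4 measuring 1.51 Å at the transition state. The guess of 1.80 Å for C1-N4 lay 0.29 Å too long.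

The new bond remains. The saddle point has O3-C1 with a bond order of 0.26. The ester in the product has an O3-C1 separation of 1.35 Å in the path's last minimum, and the saddle point has O3-C1 measuring 2.08 Å at the saddle point. The forecast of 1.72 Å for O3-C1 proved 0.36 Å too short. Electronic energies include no zero-point energy, while a hydrogen moves in this step. At the end of this path the pyridine has left the carbon; a shallow tetrahedral adduct on the way is not ruled out at the reference level.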